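The groups on and next to the reacting atoms can be read off the reaction as drawn: `C[Si](C)(C)C[C@@H:2]1[CH2:7][C:8](=O)[CH2:9]1>>C[Si](C)(C)C[CH:2]=[CH2:9].O=[C:8]=[CH2:7]`. As drawn, from left to right, this step is a [2+2] cycloreversion of a cyclobutanone to a ketene and an alkene. The reactant, `C[Si](C)(C)C[CH:2]1[CH2:7][C:8](=O)[CH2:9]1`, is built on a four-membered carbon ring that holds one ketone group. Its carbonyl carbon is C8, which bears a doubly bonded oxygen and has C7 and C9 as its ring neighbours. C7 and C9 are methylene groups, each with two hydrogens, and each is also bonded to C2. C2 is the one ring carbon that carries a substituent other than oxygen: it bears one hydrogen and a trimethylsilylmethyl group. In that group an unlabelled methylene carbon links C2 to a silicon atom, and the silicon carries three methyl groups. None of the bonds of this group stands among those that change. Exchanging the labels C7 and C9 leaves the constitution of the reactant as it is, and the labels mark which of the two methylene carbons goes with which partner.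

Two ring bonds break, C7-C2 and C9-C8, and these two bonds share no atom. The other two ring bonds remain: C7-C8 rises to a double bond, and C2-C9 rises to a double bond. One molecule thus gives two, and neither of them contains a ring. The ketene holds C8 between its oxygen and C7, and C7 bears its two hydrogens. The alkene holds C2, with its hydrogen and the trimethylsilylmethyl group, doubly bonded to the methylene carbon C9. Counted from the reactant at its lowest located minimum; in this class one molecule passes through the saddle point; all at B3LYP-D3(BJ)/def2-SVP, geometries and harmonic frequencies too, as an ideal gas at 298.15 K and 1 atm. From electronic to Gibbs free energy a barrier adds three changes: zero-point energy, thermal enthalpy, and entropy times minus the temperature. 41.2 kcal/mol in electronic energy, 40.2 kcal/mol in free energy: a correction of -1.0 kcal/mol. In the 44 reactions counted for this class the median correction is -1.9 kcal/mol, four in five from -2.7 kcal/mol to -1.4 kcal/mol; here it lies over that range. For a further reaction of the class: its electronic barrier less 1.9 kcal/mol, margin 0.8 kcal/mol: enough in at least four of five counted reactions. For this reaction the median correction gives 39.3 kcal/mol, the computed barrier 40.2 kcal/mol: a gap of 0.9 kcal/mol, outside the margin.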